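`C1CCC(/[CH:5]=[CH:2]\[CH2:7][O:3][C:6]#[N:1])C1>>C1CCC([C@@H:5]([N:1]=[C:6]=[O:3])[CH:2]=[CH2:7])C1`

`O=C/[CH:5]=[CH:2]\[CH2:7][O:3][C:6]#[N:1]>>O=C[C@H:5]([N:1]=[C:6]=[O:3])[CH:2]=[CH2:7]`

The two reactions shown share their class: either one, taken from left to right as drawn, is a [3,3]-sigmatropic rearrangement of an allylic cyanate or thiocyanate to an isocyanate or isothiocyanate.

One group is changed between the two: on C5 the cyclopentyl member carries a cyclopentyl ring and the formyl member carries a formyl group. On the left-hand side of each reaction stands a cyanate. C7 is a methylene carbon bonded to O3, O3 is bonded to C6, and C6 is triply bonded to N1. C7 is also bonded to C2, and a double bond links C2 and C5. On the right-hand side of each stands an isocyanate with a terminal vinyl group. The bond changes are the same for both members. The right-hand side has a new bond, N1-C5, and O3-C7 is gone. C2-C5 drops to a single bond, C7-C2 rises to a double bond, C6-O3 rises to a double bond, and N1-C6 goes from a triple to a double bond. The changed group stands directly on C5 on both sides, an atom whose bonds change. On the left-hand side C5 is an alkene carbon; on the right-hand side it is a saturated carbon that holds the group, N1 and C2.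

Lower means more negative or less positive, and a lower member is named only where the two differ by more than 1.0 kcal/mol; the structures of reactants and products were optimised once, in the gas phase, and both media use them; for both members the reaction energy is taken between the reactant and the product, each at its lowest located minimum, right-hand side less left-hand side; the level B3LYP-D3(BJ)/def2-SVP and electronic energy are common to the four reaction energies.

In the gas phase the reaction energy of the cyclopentyl member is -30.2 kcal/mol and that of the formyl member -28.7 kcal/mol, so that the cyclopentyl member lies 1.5 kcal/mol lower.

For the reaction energy in a conductor-like polarizable continuum model of acetonitrile the calculation returns -27.2 kcal/mol for the cyclopentyl member and -26.5 kcal/mol for the formyl member, 0.7 kcal/mol from each other: no lower member is named.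

The difference, the formyl member's reaction energy less the cyclopentyl member's, is itself a reaction energy: that of a formal exchange, the formyl member's reaction run forwards and the cyclopentyl member's run backwards.

Putting the conductor-like model of acetonitrile in place of the gas phase shifts the cyclopentyl member's reaction energy by +3.0 kcal/mol and the formyl member's by +2.2 kcal/mol; with its sign, the difference is +1.5 kcal/mol before and +0.7 kcal/mol after the change, 0.8 kcal/mol apart.

The count for this class covers 211 pairs built from 154 reactions: a reaction energy shifts by 2.8 kcal/mol in the median, a difference by 0.5 kcal/mol (sizes only); eight in ten differences change by 1.0 kcal/mol at most; a lower member can be named in the gas phase in 152 pairs: in the conductor-like model of acetonitrile the same member is lower in 137, the other in none, and the call is too close in 15; this pair is one of the pairs counted for the class.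

If a pair is a new one of this class, the difference in the gas phase serves as the estimate in the conductor-like model of acetonitrile, to within 1.0 kcal/mol eight times out of ten; in 137 of the 152 ranked pairs the lower member stays the same; one reaction energy alone shifts by 2.8 kcal/mol in the median, at least double the 0.5 kcal/mol of a difference; the 1.0 kcal/mol reflects how the differences scatter, not how accurate the continuum model is.

In this pair the difference changes by 0.8 kcal/mol, within the rule's 1.0 kcal/mol; the ranking that can be given in the gas phase, with the cyclopentyl member lower, is too close to call in the conductor-like model of acetonitrile.

How often such an estimate holds was counted on some computed cases of the class; for further cases it may hold less often.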